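The bonds to be made and broken carry their atom labels in the drawing: `CN=[C:8]=[N:6]C.COc1ccccc1[C:1](=[O:7])[OH:5]>>C/N=[C:8](/[NH:6]C)[O:7][C:1](c1ccccc1OC)=[O:5]`. The step drawn here, read from left to right, is an addition of a carboxylic acid to a carbodiimide over a ring of six, giving the O-acylisourea.

On the left stand two molecules. `CN=[C:8]=[N:6]C` is a carbodiimide with a methyl group on each nitrogen; its central carbon is C8, and N6 is one of its two nitrogens. `COc1ccccc1[C:1](=[O:7])[OH:5]` is a benzoic acid with a methoxy group on the ring carbon next to the one that bears the acid group; the acid carbon is C1, O7 is its carbonyl oxygen, and O5 is its hydroxyl oxygen, with H5 on O5. On the right stands one molecule, `C/N=[C:8](/[NH:6]C)[O:7][C:1](=[O:5])c1ccccc1OC`. Two bonds are new there: N6-H5 and C8-O7. One bond is gone: O5-H5. N6 bears the former H5 on the right, and O5 bears no hydrogen. N6-C8 drops to a single bond. In the acid part, O7-C1 drops to a single bond and C1-O5 rises to a double bond. The oxygen drawn as the carbonyl oxygen on the left is the link between C1 and C8 on the right, and the oxygen that carried the hydrogen is the carbonyl oxygen of the product. C8 has two neighbours on the left and three on the right: N6, O7 and the second nitrogen.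

Both reaction energies are taken between the separate, relaxed molecules of the two sides, the reactant side's energy being taken off the product side's; a single level serves throughout, B3LYP-D3(BJ)/def2-SVP in the gas phase, for geometries and harmonic frequencies too; throughout this class two molecules become one. In electronic energy the reaction energy is -22.1 kcal/mol, with zero-point energy -19.4 kcal/mol: this step's correction comes to +2.7 kcal/mol. Zero-point energy is what vibrations hold even at absolute zero; two molecules end as one, so free motion has turned into further vibrations, and the product side holds more zero-point energy. Whatever the class, over 22,029 computed steps in which two molecules become one, the largest with 28 non-hydrogen atoms, the corrections have their median at +4.5 kcal/mol; +3.4 kcal/mol to +5.6 kcal/mol holds four in five; for a step whose class is not counted, that gives: electronic reaction energy plus 4.5 kcal/mol, margin 1.1 kcal/mol. That margin comes from the classes counted, most of them cycloadditions, and holds less often outside them. Narrowed to this class (49 counted steps) the median correction is +2.6 kcal/mol and four in five fall between +2.4 kcal/mol and +2.9 kcal/mol; the step told here stands inside that range. The finer rule puts the reaction energy with zero-point energy of a further step of the class at its electronic reaction energy plus 2.6 kcal/mol, margin 0.3 kcal/mol, as far as that range reaches from the median; both margins are on the correction between the two kinds of energy, neither on the level's own error. On this step, by the count of molecules alone, -22.1 kcal/mol plus 4.5 kcal/mol gives -17.6 kcal/mol, 1.8 kcal/mol from the computed -19.4 kcal/mol: outside the count's margin of 1.1 kcal/mol. By the class's median, -22.1 kcal/mol plus 2.6 kcal/mol, the estimate for this step is -19.5 kcal/mol: a gap of 0.1 kcal/mol to the computed -19.4 kcal/mol, inside the class's margin of 0.3 kcal/mol; the nearer estimate is the class's.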